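`C=[C:5](C#N)[C:8](=C)[N:9]=[O:2]`

Start with the bonds, because you can read them straight off the drawing. C5-N9 forms. C8-C5 breaks. What does that amount to? Look at the reactant, `C=[C:5](C#N)[C:8](=C)[N:9]=[O:2]`: C5 carries a methylene end and the cyano group, and it is attached to C8, which carries its own methylene end and the nitroso nitrogen N9. In the product, `C=[C:5](C#N)[N+:9]([O-:2])=[C:8]=C`, C5 has left C8 and is attached to N9. The whole cyano-bearing vinyl group has moved from carbon to the neighbouring nitrogen.

What else changes in the drawing? C8-N9 rises to a double bond, and N9-O2 drops to a single bond. N9 ends with a formal positive charge and O2 with a formal negative one, while C8 is now doubly bonded on both sides.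

Which atoms take part at the saddle point? C5, C8 and N9 form a three-membered ring there, and N9-O2, which also changes, lies outside that ring.

Now you need energies, and an energy always belongs to some level. Here is the convention for today: what follows is electronic energy at B3LYP-D3(BJ)/def2-SVP in the gas phase wherever nothing else is named, with each barrier counted from the minimum at the reactant end of the path. The saddle point and the minima on both sides of it were optimised at that level, and the other levels are single points on those geometries.

How high is the climb for this shift of a carbon group? For the geometry's own level you get a barrier of 67.5 kcal/mol in electronic energy above the minimum at the reactant end of the path at B3LYP-D3(BJ)/def2-SVP in the gas phase. And where does the path end? The product side brings a reaction energy of 26.2 kcal/mol in electronic energy between the minima at the two ends of the path at B3LYP-D3(BJ)/def2-SVP in the gas phase.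

What happens to these two numbers when the level is changed? Take away the dispersion term and keep everything else, and the calculation returns a barrier of 66.4 kcal/mol in electronic energy above the minimum at the reactant end of the path at B3LYP/def2-SVP//B3LYP-D3(BJ)/def2-SVP in the gas phase. For the product side you then read a reaction energy of 25.3 kcal/mol in electronic energy between the minima at the two ends of the path at B3LYP/def2-SVP//B3LYP-D3(BJ)/def2-SVP in the gas phase.

Next comes the remaining level of our set, which yields a barrier of 69.4 kcal/mol in electronic energy above the minimum at the reactant end of the path at M06-2X/def2-TZVP//B3LYP-D3(BJ)/def2-SVP in the gas phase. Its companion number is a reaction energy of 25.9 kcal/mol in electronic energy between the minima at the two ends of the path at M06-2X/def2-TZVP//B3LYP-D3(BJ)/def2-SVP in the gas phase. How does that barrier stand against the one we started from? Write this in your notes: going from B3LYP-D3(BJ)/def2-SVP to M06-2X/def2-TZVP//B3LYP-D3(BJ)/def2-SVP, in electronic energy in the gas phase, raises the barrier, counted from the minimum at the reactant end of the path, by 2.0 kcal/mol.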